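What has to be made and broken in `CC(=O)[C:7]#[N+:9][S-:4].CN(C)C(=O)[C:6]#[N:2]>>CC(=O)[c:7]1[n:9][s:4][c:6](C(=O)N(C)C)[n:2]1`, and what is each molecule on the two sides of the arrow?

Two bonds have to be made, C7-N2 and S4-C6, and no atom leaves either molecule. As drawn, from left to right, this step is a 1,3-dipolar cycloaddition of a nitrile sulfide to a nitrile.

Start with the nitrile sulfide `CC(=O)[C:7]#[N+:9][S-:4]`. It holds a chain of three reacting atoms, C7, N9 and S4, with C7 triple-bonded to N9, a formal positive charge on N9 and a formal negative charge on S4. C7 carries an acetyl group. The second molecule, `CN(C)C(=O)[C:6]#[N:2]`, is a nitrile: its cyano group has C6 triple-bonded to N2, and C6 is joined to the carbonyl carbon of a dimethylamide group.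

On the right of the arrow stands one molecule, `CC(=O)[c:7]1[n:9][s:4][c:6](C(=O)N(C)C)[n:2]1`, with a single five-membered ring built of two carbons, two nitrogens and one sulfur. That ring runs from C7 to N9, on to S4, to C6, to N2 and back to C7. C7-N9 and N2-C6 are drawn as triple bonds on the left of the arrow, and on the right each is a bond of the ring. The product carries neutral atoms at N9 and S4, where the nitrile sulfide had its formal charges.

The comparison is of electronic energies in the gas phase; each reaction energy is taken between the separate, relaxed molecules of the two sides; one set of geometries, optimised at B3LYP-D3(BJ)/def2-SVP, serves both levels. The reaction energy of this step is -50.6 kcal/mol at B3LYP/def2-SVP, -57.6 kcal/mol at B3LYP-D3(BJ)/def2-SVP: the reaction energy shifts by -7.0 kcal/mol. In this class, with 61 steps counted, the shift has its median at -7.0 kcal/mol; -7.8 kcal/mol to -5.9 kcal/mol holds eight of ten; among those counted, this step lies inside that span. Given a further step of the class, the reaction energy at B3LYP-D3(BJ)/def2-SVP is estimated as the one at B3LYP/def2-SVP less 7.0 kcal/mol, allowing 1.1 kcal/mol (how far that span reaches from its median); the margin tells how well the one level can stand in for the other in this class, not how accurate either is. Worked on this step, -50.6 kcal/mol less 7.0 kcal/mol makes -57.6 kcal/mol: the value at B3LYP-D3(BJ)/def2-SVP, to the tenth.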